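What does the drawing put on the reacting atoms? The step as drawn is `C=[C:8]([O:1][C:5](=C)C)[O:4]C>>C=[C:5](C)[O:4]C.C=[C:8]=[O:1]`, and its reactant, `C=C(C)OC(=C)OC`, is an acetal of ketene with one oxygen capped by a methyl group and the other by an isopropenyl group.

Steps of two public data sets, computed anew, with the same pattern of forming, breaking and order-changing bonds between the same elements make up its class.

Which groups stand at each reacting atom? C8 carries a doubly bonded methylene end, O1 and O4, and it bears no hydrogen. C5 carries a doubly bonded methylene end, a methyl group and O1, and it bears no hydrogen either. O1 bridges C8 and C5 and has no other substituent. O4 joins C8 to a methyl group.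

Which bonds change? Two bonds break, C5-O1 and C8-O4. One bond forms, C5-O4. C8-O1 rises to a double bond. As drawn, no carbon-carbon bond and no bond to hydrogen stands among the changes, and the methyl group on O4 stays on that oxygen.

What shape do the reacting atoms take on the way? At the saddle point, C8, O1, C5 and O4 form a ring of four atoms.

What is new at the end? One molecule has become two. The enol ether `C=[C:5](C)[O:4]C`, methyl isopropenyl ether, has the new C5-O4 bond: C5 now bears the methoxy oxygen O4 in the place of O1, beside its methylene end and its methyl group. Ketene, `C=[C:8]=[O:1]`, has the new double bond C8-O1: C8 now bears two doubly bonded partners, its methylene end and the terminal oxygen O1.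

On geometries from B3LYP-D3(BJ)/def2-SVP throughout: electronic energies in the gas phase, with barriers from the minimum at the reactant end of the path.

The barrier of this step: 65.6 kcal/mol at M06-2X/def2-TZVP; 62.1 kcal/mol at ωB97M-V/def2-TZVP; the move, -3.5 kcal/mol. That move has a median of -3.6 kcal/mol in its class (112 steps computed alike) and runs from -5.0 kcal/mol to -2.8 kcal/mol in eight of ten: this step lies inside that span. A next step of this class computed alike: its barrier at M06-2X/def2-TZVP plus the class's median, give or take 1.4 kcal/mol, is what to expect at ωB97M-V/def2-TZVP: it held in eight of ten or more of these steps. For this step the sum is 62.0 kcal/mol and the barrier at ωB97M-V/def2-TZVP 62.1 kcal/mol: 0.1 kcal/mol apart, within the allowance; without the median added the miss is 3.5 kcal/mol; this step is itself among the 112 steps counted.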